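The bonds to be made in `[CH:1]#[N+:7][S-:8].C1C[C:9](=[O:6])C1>>C1C[C:9]2(C1)[S:8][N:7]=[CH:1][O:6]2` are C1-O6 and S8-C9, and no link between two atoms is broken outright. The step drawn here, read from left to right, is a 1,3-dipolar cycloaddition of a nitrile sulfide to a carbonyl group. The nitrile sulfide `[CH:1]#[N+:7][S-:8]` is a chain of three heavy atoms: C1 carries one hydrogen and a triple bond to N7, N7 bears the formal positive charge, and S8 bears the formal negative charge. The carbonyl partner `[O:6]=[C:9]1CCC1` is cyclobutanone, in which C9 is a member of a four-membered carbon ring, joined to two methylene carbons and doubly bonded to O6. The product `[CH:1]1=[N:7][S:8][C:9]2(CCC2)[O:6]1` holds a new five-membered ring of O6, C1, N7, S8 and C9, and it carries no formal charges. C1-N7 is drawn there as a double bond, and O6-C9 drops to a single bond. C1 carries O6, N7 and its hydrogen. C9 belongs to both rings and carries O6 and S8 beside its two methylene carbons.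

A reaction energy is the difference between the separate, relaxed molecules of the two sides; electronic energies in the gas phase are used throughout; the geometries come from B3LYP-D3(BJ)/def2-SVP and stay the same at both levels. This step's reaction energy reads -32.6 kcal/mol at B3LYP-D3(BJ)/def2-SVP and -30.0 kcal/mol at B3LYP-D3(BJ)/def2-TZVP; that is a shift of +2.6 kcal/mol. Within the class, over 63 counted steps, the median shift is +2.9 kcal/mol, with eight of ten between +2.2 kcal/mol and +3.5 kcal/mol; this step is among those counted and lies inside that span. For a further step in this class, the estimate of the reaction energy at B3LYP-D3(BJ)/def2-TZVP is the value at B3LYP-D3(BJ)/def2-SVP plus 2.9 kcal/mol, give or take 0.7 kcal/mol, that span's farthest reach from its median; such a margin covers the move from one level to the other and says nothing of the error left at the second. Worked on this step, -32.6 kcal/mol plus 2.9 kcal/mol makes -29.7 kcal/mol, against -30.0 kcal/mol at B3LYP-D3(BJ)/def2-TZVP, a gap of 0.3 kcal/mol, inside the margin. With the geometries unchanged, a better level, ωB97M-V/def2-TZVP, gives this step a reaction energy of -39.4 kcal/mol.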